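A: The forecaster saw the two drawn structures, the list of bonds that change, the level and the medium. It saw no number of the calculation. The reactant is `C/[C:2](=[N:4]/O)[NH:8][CH2:9]O`, the product `[H]/[N:8]=[C:2](\C)[N:4](O)[CH2:9]O`.

B: What do the drawings themselves say?

A: In the reactant C9, the carbon of the hydroxymethyl group, is bonded to N8, and C2 is drawn with a double bond to N4, the nitrogen that bears a hydroxyl group. In the product C9 is bonded to N4, and the double bond of C2 is drawn to N8. Between the two pictures C9-N4 forms and C9-N8 breaks. The reacting atoms C9, N8, C2 and N4 make a ring of four atoms at the transition state.

B: How did the forecaster get from that to a barrier?

A: The forecaster reasoned that the shift of a saturated carbon over a frame of three atoms would be costly. It thought the orbital match between the two nitrogen lone pairs and the carbon would be poor, so the barrier should stand above those of ordinary proton transfers or additions. The forecaster judged that the hydroxyl group on C9 would help a partly cationic carbon. It reasoned that the hydroxyl group on N4 would make that nitrogen a poorer acceptor. The forecaster thought the methyl group on C2 would be a spectator.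

B: And the geometry?

A: The forecaster pictured C9 bound to both nitrogens at once, about equally distant from each. It expected the forming bond to be slightly the longer of the two. From that it concluded that the transition state would be central.

B: Then the calculation. What does the saddle point look like?

A: The geometry shows C9-N4 at 2.26 Å and C9-N8 at 2.33 Å at the transition state.

B: Which of the two distances is the greater?

A: On that comparison: C9-N8 at the transition state, 2.33 Å, is longer than C9-N4, 2.26 Å. The forecast that the forming bond would be slightly the longer does not hold.

B: Lengths are one yardstick. What about the bonding itself?

A: A word on terms: by bond order is meant the Wiberg bond order in the IAO basis, by charge the IAO charge, at B3LYP-D3(BJ)/def2-SVP on the data set's geometries. The calculation gives C9-N4 with a bond order of 0.31 at the transition state and C9-N8 with a bond order of 0.30. On how far each has come: C9-N4 has made 31% of its change in bond order, and C9-N8 has made 70% of its change in bond order. For the pair: the two forming and breaking bonds have made 51% of their change in bond order on average.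

B: And the frame between the nitrogens?

A: There the calculation gives N8-C2 with a bond order of 1.56 and C2-N4 with a bond order of 1.37.

B: Is C9 cationic at that point?

A: The charges come out as 0.09 e on C9, -0.51 e on N8 and -0.28 e on N4.

B: Now the energies. What is the convention?

A: For all of them, barriers are counted from the reactant as the data set optimised it on its own; unless something else is named they are given in electronic energy, in the gas phase, at B3LYP-D3/TZVP. The RGD1 data set reports no path followed from this saddle point at a DFT level; it assigned the saddle point to this reaction with a trained classifier; the energies, at B3LYP-D3/TZVP, are the set's own, and the bond orders and charges are ours, at B3LYP-D3(BJ)/def2-SVP on the set's geometries.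

B: How high is the climb?

A: The calculation gives a barrier in electronic energy at B3LYP-D3/TZVP in the gas phase (above the reactant as the data set optimised it on its own) that comes to 68.6 kcal/mol.

B: And the two sides against each other?

A: The calculation gives a 4.7 kcal/mol reaction energy in electronic energy at B3LYP-D3/TZVP in the gas phase (between the molecules of the two sides, each as the data set optimised it on its own). For the back reaction it gives a reverse barrier of 63.9 kcal/mol in electronic energy at B3LYP-D3/TZVP in the gas phase (above the product as the data set optimised it on its own).

B: Then item by item. The barrier?

A: On the barrier: the blind forecast of 49.0 kcal/mol for the barrier in electronic energy at B3LYP-D3/TZVP in the gas phase (above the reactant as the data set optimised it on its own) lies 19.6 kcal/mol under the calculated value.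

B: The forming bond?

A: On C9-N4: the blind forecast of 2.05 Å for C9-N4 at the transition state is 0.21 Å shorter than the calculated value.

B: The breaking bond?

A: On C9-N8: the forecast of 2.00 Å for C9-N8 is 0.33 Å shorter than the calculated value.

B: And the character of the transition state?

A: On its position: the blind forecast that the transition state would be central holds: the transition state is central.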